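How high is the barrier to rotation about the bond that joins the two ring systems of this molecule? The case is this one: `c1n[cH:1][c:7](-[c:5]2[n:9]c3c([n:3]2C2[CH2:10]C2)cc(c(c3)F)F)[c:8](n1)[CH:2]([F:6])F`. A benzimidazole with fluorine on two neighbouring carbons of its benzene ring carries a cyclopropyl group on N3, and its carbon C5, bonded to both N3 and N9, is bonded in turn to C7 of a pyrimidine ring. Both energies and geometries were computed with OrbMol v2, which is a neural network potential. The bond C7-C5 is the axis, with the two ring systems hanging on its ends, and start and finish are drawn alike, with every bond kept along the path. The motion is the passage of two linked aromatic rings through a common plane. The atoms flanking the axis decide what meets what. Of the four atoms beside the axis, N3 bears a branched alkyl carbon, N9 is bare, C8 bears a branched alkyl carbon and C1 bears a hydrogen. On C8 sits a difluoromethyl group, its carbon C2 holding H2 and F6, and a methylene carbon of the cyclopropyl group on N3 holds H10. Going through the plane brings C8 past N9 and C1 past N3. Only this passage was computed, not the one that brings C8 past N3. The drawing leaves several matters open. How far do the two ring planes come together at the top? Which contacts tighten as the rings go by? Does the axis bond stretch, does the angle at C5 give way, and does the difluoromethyl group stay in place?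

The shape at the three points answers in turn. The angle between the two ring planes reads 14° at the top, against about 55° at the outset and about 55° at the finish. At the top the torsion C8-C7-C5-N3 comes to 165°. Where C8 passes N9, H2···N9 closes to 2.25 Å at the top; where C1 passes N3, H1···H10 closes to 2.27 Å at the top. C7-C5 passes from 1.47 Å through 1.48 Å at the top to 1.47 Å. The angle C7-C5-N9 is 124° at the outset, 121° at the top and 123° at the finish. The group joined through C8-C2 turns as well: the torsion angle C7-C8-C2-F6 measures -151° at the top. The potential imitates ωB97M-V in def2-TZVPD. With the geometry in hand, the energies of the same path can be read. Gas-phase electronic energy is meant, measured from the first minimum, if nothing else is said. The path crosses a saddle point 7.7 kcal/mol above the start in electronic energy and carries a free energy barrier of 8.9 kcal/mol at 298 K (low modes treated after Grimme). One initial conformer lies behind the barrier. The step ends 1.3 kcal/mol above its start in electronic energy, and the free energy of the step at 298 K comes to 1.4 kcal/mol. The finish then faces a barrier of 6.4 kcal/mol in electronic energy for the way back.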